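Two bonds have to be made in `Fc1cc(F)cc([C:6]([CH:10]=[C:2]=[O:8])=[O:1])c1.C[C:4]#[C:7]C>>C[c:4]1[o:1][c:6](-c2cc(F)cc(F)c2)[cH:10][c:2](=[O:8])[c:7]1C`: O1-C4, joining the carbonyl oxygen to one alkyne carbon, and C2-C7, joining the central ketene carbon to the other alkyne carbon. No bond breaks outright, and every other change in the step is a change of bond order. The left-hand partner is a ketene that carries an aroyl group. Its chain runs from O1 through C6 and C10 to C2, and ends at O8. O1 is double-bonded to C6, C6 is single-bonded to C10, C10 bears the only hydrogen of the chain and is double-bonded to C2, and C2 is double-bonded to O8. C6 also carries a phenyl ring with two fluorine atoms, each meta to C6. The other partner is a symmetric alkyne: C4 and C7 are triple-bonded, and each bears a methyl group. O1 and C2 are the two atoms of the chain that bond to the alkyne, and C4 and C7 supply the two missing ring atoms, so a six-membered ring closes through O1, C6, C10, C2, C7 and C4. The bonds of that ring can be read off the product as drawn. O1-C6 drops to a single bond, which leaves O1 as the ring oxygen between C6 and C4. C6-C10 rises to a double bond, and C10-C2 drops to a single bond. C4-C7 drops from a triple to a double bond in the same step. C2 stands opposite O1 in the ring and carries O8 as a ketone, flanked by C10 and C7. The aryl group stays on C6, the methyl groups stay on C4 and C7, and all atoms of both partners remain in the product.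

No structure was relaxed in a solvent: each number there rests on single points at the gas-phase geometries and is set against the gas phase; energies are electronic, at B3LYP-D3(BJ)/def2-SVP, the barrier counted from the complex of the two partners; 0.5 kcal/mol or less counts as about the same. The calculation gives this step a barrier of 19.6 kcal/mol in the gas phase. In acetonitrile the conductor-like model raises the barrier by 0.7 kcal/mol and SMD raises it by 0.5 kcal/mol: the second counts as about the same as in the gas phase. In toluene the conductor-like model raises the barrier by 0.3 kcal/mol and SMD lowers it by 0.6 kcal/mol: the first counts as about the same as in the gas phase. In the conductor-like model the barrier comes out about the same in acetonitrile and in toluene: 0.4 kcal/mol apart. By charge is meant the IAO charge. The labelled atoms are O1 and C6 of the carbonyl group, C10 and C2 of the ketene with its oxygen O8, and the alkyne carbons C4 and C7: O1-C4 and C2-C7 form there, while O1-C6, C6-C10, C10-C2 and C4-C7 change in order, and O8-C2, drawn double on both sides, changes only in its computed order. The labelled atoms bear about as much charge, whatever its sign, at the transition state as at the reactant end of the path. Take 100 steps computed alike whose labelled atoms bear about as much charge, signs aside, at the transition state: acetonitrile in the conductor-like model lowers the barrier in 46 of them, leaves it about the same in 36 and raises it in 18; this step is among the 18 with the higher barrier; in SMD acetonitrile leaves this step's barrier about the same.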